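`COc1ccc([C:3]2=[C:7](F)[C:8](=[O:6])[C:1](=[O:5])[O:9]2)cc1`

Start with what sits around the ring. It has five members: O9, C1, C8, C7 and C3. C3 carries the para-methoxyphenyl group and C7 carries the fluorine. C1 and C8 are neighbouring carbonyl carbons, C1 with O5 and C8 with O6, and C1 is also bonded to the ring oxygen O9. The one ring carbon-carbon double bond as drawn joins C3 and C7.

The reaction as drawn: `COc1ccc([C:3]2=[C:7](F)[C:8](=[O:6])[C:1](=[O:5])[O:9]2)cc1>>COc1ccc([C:3]([C:7](F)=[C:8]=[O:6])=[O:9])cc1.[C-:1]#[O+:5]`.

As drawn, from left to right, this step is a loss of carbon monoxide from a furan-2,3-dione to an alpha-oxoketene.

Reading the two sides against each other, O9-C1 breaks and C1-C8 breaks, and C1 leaves with O5 as carbon monoxide. On the organic side, O9-C3 rises to a double bond and C8-C7 rises to a double bond. C7-C3 drops to a single bond. The aryl group stays on C3 and the fluorine stays on C7.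

From the structures one would expect C1 to lose both of its ring bonds in one motion. The forecaster reasoned that the C1-C8 link between two carbonyl carbons should be weak and already long. It thought that this weak link should ease the climb. The aryl group on C3 was thought to help by donating electrons to the developing ketone.

For the overall energy, the forecaster reasoned that the triple bond of carbon monoxide, a new aryl ketone and a new carbon-carbon double bond should pay for the two lost single bonds. It concluded that the step should be uphill.

What does the move cost? Before any energy, the convention: energies are given in electronic energy at ωB97M-V/def2-TZVP//B3LYP-D3(BJ)/def2-SVP in the gas phase and a barrier is counted from the reactant at its lowest located minimum, unless something else is named.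

The climb to the saddle point is a 34.0 kcal/mol barrier in electronic energy above the reactant at its lowest located minimum at ωB97M-V/def2-TZVP//B3LYP-D3(BJ)/def2-SVP in the gas phase. The blind forecast of 35.0 kcal/mol for the barrier in electronic energy above the reactant at its lowest located minimum at ωB97M-V/def2-TZVP//B3LYP-D3(BJ)/def2-SVP in the gas phase proved 1.0 kcal/mol too high, which counts as a hit.

The count can also start at the end of the path itself, and that start gives a 34.0 kcal/mol barrier in electronic energy above the minimum at the reactant end of the path at ωB97M-V/def2-TZVP//B3LYP-D3(BJ)/def2-SVP in the gas phase.

Next, the same structures at other levels. Here the barrier in electronic energy above the reactant at its lowest located minimum in the gas phase, always with the saddle point and the minima on both sides as optimised at B3LYP-D3(BJ)/def2-SVP, comes to 36.9 kcal/mol at B3LYP-D3(BJ)/def2-SVP, 35.9 kcal/mol at M06-2X/def2-TZVP, 42.3 kcal/mol at PBE0-D3(BJ)/def2-TZVP and 34.0 kcal/mol at ωB97M-V/def2-TZVP. Taking the shifts one at a time, with B3LYP-D3(BJ)/def2-SVP as the reference, M06-2X/def2-TZVP//B3LYP-D3(BJ)/def2-SVP moves the barrier, counted from the reactant at its lowest located minimum, by no more than 1.0 kcal/mol, in electronic energy in the gas phase: the two values count as about the same. For the second comparison, with B3LYP-D3(BJ)/def2-SVP as the reference, PBE0-D3(BJ)/def2-TZVP//B3LYP-D3(BJ)/def2-SVP gives a barrier, counted from the reactant at its lowest located minimum, that is 5.4 kcal/mol higher, in electronic energy in the gas phase.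

Solvent comes last. Toluene first: the barrier, counted from the reactant at its lowest located minimum, rises by 2.0 kcal/mol on the way from the gas phase into a conductor-like polarizable continuum model of toluene, at B3LYP-D3(BJ)/def2-SVP, in electronic energy, and the barrier, counted from the reactant at its lowest located minimum, rises by 3.3 kcal/mol on the way from the gas phase into the SMD (solvation model based on density) continuum model of toluene, at B3LYP-D3(BJ)/def2-SVP, in electronic energy. Acetonitrile next: the barrier, counted from the reactant at its lowest located minimum, rises by 3.7 kcal/mol on the way from the gas phase into a conductor-like polarizable continuum model of acetonitrile, at B3LYP-D3(BJ)/def2-SVP, in electronic energy, and the barrier, counted from the reactant at its lowest located minimum, rises by 5.2 kcal/mol on the way from the gas phase into the SMD (solvation model based on density) continuum model of acetonitrile, at B3LYP-D3(BJ)/def2-SVP, in electronic energy.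

Now where the step leads. The path ends with a reaction energy of 21.9 kcal/mol in electronic energy between the minima at the two ends of the path at ωB97M-V/def2-TZVP//B3LYP-D3(BJ)/def2-SVP in the gas phase. The same ends carry a reaction energy of 28.9 kcal/mol in electronic energy between the minima at the two ends of the path at B3LYP-D3(BJ)/def2-SVP in the gas phase. The step also has a reaction energy of 24.0 kcal/mol in electronic energy between the separate, relaxed molecules of the two sides at ωB97M-V/def2-TZVP//B3LYP-D3(BJ)/def2-SVP in the gas phase. The blind forecast of 8.0 kcal/mol for the reaction energy in electronic energy between the separate, relaxed molecules of the two sides at ωB97M-V/def2-TZVP//B3LYP-D3(BJ)/def2-SVP in the gas phase proved 16.0 kcal/mol too low.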